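`CO[C@H:4]1[CH:1]=[C:8](C2CC2)[C:6]1=O`

A: C4 carries a methoxy group and a hydrogen, C1 carries a hydrogen, C8 carries a cyclopropyl group, and C6 is a carbonyl carbon with its oxygen.

B: How are those atoms linked in the reactant?

A: They make one four-membered ring, a cyclobutenone: C4 is joined to C1, C1 to C8 by the ring double bond, C8 to the carbonyl carbon C6, and C6 to C4. C4 is the one stereocentre drawn. The step as drawn is `CO[C@H:4]1[CH:1]=[C:8](C2CC2)[C:6]1=O>>CO/[CH:4]=[CH:1]/[C:8](C1CC1)=[C:6]=O`.

B: The carbonyl carbon has two ring neighbours, then, the cyclopropyl-bearing C8 and the methoxy-bearing C4. Which of those links goes?

A: C6-C4 breaks, and the ring opens to a chain.

B: Does a new bond appear between atoms that were apart?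

A: None does. The other changes are changes of order. C6-C8 rises to a double bond. C6 then stands between C8 and the oxygen as the central carbon of a ketene. C1-C4 rises to a double bond. C8-C1 drops to a single bond.

B: The double bond of the ring has moved one position along the chain, then?

A: Yes, and the product is a vinylketene. The methoxy group stays on C4, which keeps its hydrogen and is a stereocentre no longer. As drawn, the methoxy group and C8 stand trans across C1-C4.

B: And the cyclopropyl group?

A: It stays on C8, and its ring is drawn intact on both sides. No hydrogen changes its carbon, and neither side as drawn bears a formal charge.

B: How high is the barrier to this ring opening?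

A: No structure was relaxed in a solvent: each number there rests on single points at the gas-phase geometries and is set against the gas phase; energies are electronic, at B3LYP-D3(BJ)/def2-SVP, the barrier counted from the minimum at the reactant end of the path; 0.5 kcal/mol or less counts as about the same. The calculation gives a barrier of 22.0 kcal/mol in the gas phase for this ring opening.

B: With the conductor-like model, acetonitrile raises the barrier by 0.7 kcal/mol; toluene raises it by 0.4 kcal/mol: the second counts as about the same as in the gas phase.

A: With SMD, acetonitrile raises the barrier by 1.2 kcal/mol; toluene raises it by 0.9 kcal/mol.

B: Which of the two continuum models is used, the conductor-like one or SMD, moves the barrier by no more than 0.5 kcal/mol for either solvent.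

A: Charges are IAO charges. The labelled atoms are the ring carbons as drawn, C4 with the methoxy group, C1, C8 with the cyclopropyl group and the carbonyl carbon C6; at them C6-C4 breaks, C6-C8 rises to a double bond, C1-C4 rises to a double bond and C8-C1 drops to a single bond. At the transition state the labelled atoms bear about as much charge, signs aside, as at the reactant end of the path. Of every 100 steps computed alike whose labelled atoms bear about as much charge, signs aside, at the transition state, acetonitrile in the conductor-like model lowers the barrier in 51, leaves it about the same in 33 and raises it in 16: this step is one of the 16 with the higher barrier; in SMD acetonitrile raises this step's barrier.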